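I look at the drawing first. One molecule is `C[C:4](=[O:1])[CH:8]=[C:10]=[O:3]`. C4 carries a methyl group and is double-bonded to O1, C8 joins C4 to C10, and C10 is double-bonded to O3. The other molecule is an alkyne: `[CH:6]#[C:2]C` in the methyl member, `[CH:6]#[C:2][Si](C)(C)C` in the trimethylsilyl member. C6 carries hydrogen. C2 carries the group that varies. Two bonds must form: O1-C6 and C10-C2. The methyl product, `Cc1cc(=O)c(C)co1`, has a six-membered ring.

So the change is one group, methyl against trimethylsilyl. It sits directly on C2, an atom that gains a bond. I commit to that and turn to what the structures alone suggested.

The forecaster reasoned that C10 would be the strongly electrophilic end. It expected C2 to approach C10 with positive charge building at C6. The forecaster reasoned that a methyl group would favour charge on C2 and not on C6. It reasoned that silicon on C2 would stabilize positive charge on the neighbouring C6. The trimethylsilyl group should also raise the filled orbitals of the alkyne, and the match with the empty orbital of the ketene should improve. The forecaster judged that the size of the group on C2 would count against it, though by less than the electronic gain. The forecaster expected the trimethylsilyl member to have the lower barrier, and it guessed a figure for the gap.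

The level is ωB97M-V/def2-TZVP//B3LYP-D3(BJ)/def2-SVP in the gas phase and the energies are given in electronic energy, unless something else is named; a barrier is counted from the separated molecules. The blind forecast that the trimethylsilyl member would have the lower barrier holds: the barrier in electronic energy above the separated molecules at ωB97M-V/def2-TZVP//B3LYP-D3(BJ)/def2-SVP in the gas phase for the methyl member, 25.0 kcal/mol, is higher than that for the trimethylsilyl member, 20.0 kcal/mol. On the size of the gap, the blind forecast of 2.5 kcal/mol for the gap by which the trimethylsilyl member would lie below the other, both barriers taken in electronic energy above the separated molecules at ωB97M-V/def2-TZVP//B3LYP-D3(BJ)/def2-SVP in the gas phase, came out 2.5 kcal/mol too small.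

Now the change itself, from methyl to trimethylsilyl: the barrier in electronic energy above the separated molecules at ωB97M-V/def2-TZVP//B3LYP-D3(BJ)/def2-SVP in the gas phase of the trimethylsilyl member lies 5.0 kcal/mol below that of the methyl member.

I move to the two transition states. Bond orders are Wiberg bond orders in the IAO basis and charges are IAO charges, at B3LYP-D3(BJ)/def2-SVP. The group sits on C2. The bond to ask about now is C10-C2. C10-C2 at the transition state of the trimethylsilyl member, 2.09 Å, is shorter than that bond at the transition state of the methyl member, 2.14 Å.

Next I take the other forming bond. The methyl member has an O1-C6 distance of 2.19 Å at the transition state of the methyl member, and the trimethylsilyl member has an O1-C6 distance of 2.22 Å at the transition state of the trimethylsilyl member. At the transition state of the trimethylsilyl member, O1-C6 is less advanced than C10-C2.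

Now the charges, starting on the carbon that carries the group. The charge on C2 at the transition state of the trimethylsilyl member, -0.37 e, is more negative than that at the transition state of the methyl member, -0.08 e. Its neighbour comes next: the charge on C6 at the transition state of the methyl member, -0.07 e, is more negative than that at the transition state of the trimethylsilyl member, -0.04 e. The two members are about the same in the charge on O1 and the charge on C10, all at the transition state.

How far along the path do these saddle points sit? The transition state is early in both members.

Where does the step end? The reaction energy in electronic energy between the separate, relaxed molecules of the two sides at ωB97M-V/def2-TZVP//B3LYP-D3(BJ)/def2-SVP in the gas phase for the methyl member, -56.4 kcal/mol, is lower than that for the trimethylsilyl member, -52.7 kcal/mol.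

I close on the barriers at the geometry's own level: the barrier in electronic energy above the separated molecules at B3LYP-D3(BJ)/def2-SVP in the gas phase for the trimethylsilyl member, 11.6 kcal/mol, is lower than that for the methyl member, 16.5 kcal/mol.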